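`C[O:2][C:1]1(O)C[O:3][CH2:6]1`

Look at the ring of four atoms in which everything changes: C1, O2, C6 and O3. In the reactant, `C[O:2][C:1]1(O)C[O:3][CH2:6]1`, C1 and C6 are neighbours in a four-membered ring that also holds O3 and one further methylene carbon. C1 carries two groups outside that ring, a hydroxyl group and the methoxy group whose oxygen is O2. Now set the product beside it: `C[O:2][CH2:6][C:1]1(O)C[O:3]1`. What has happened to the two oxygens? They have traded carbons. O2 sits on C6, and O3 sits on C1, so the ring that holds O3 has three members in the product, and C6 stands outside it as a methylene link to the methoxy group.

Count the bonds with me. C1-O3 forms and C6-O2 forms. C1-O2 breaks and C6-O3 breaks. The carbon-carbon bond between C1 and C6 is there on both sides. Two oxygens exchange places across it, and that gives you the ring of four reacting atoms.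

What do you want to know about the saddle point? How long the four changing bonds are there, and how far each has come. For the lengths, the calculation gives 2.01 Å for C1-O3 and 1.98 Å for C6-O2 and 1.91 Å for C1-O2 and 2.06 Å for C6-O3 at the transition state.

A word on definitions before we weigh the bonds: bond orders are Wiberg bond orders in the IAO basis and charges are IAO charges, at B3LYP-D3(BJ)/def2-SVP on the data set's geometries. Take the two breaking bonds, where C1-O2 and C6-O3 are about equally far along at the transition state. How do they stand against the forming bonds on the same carbons? At C1, at the transition state, C1-O3 is less advanced than C1-O2. At C6, at the transition state, C6-O3 is further along than C6-O2. In figures, C1-O2 stands at 63% of its change in bond order at the transition state, and C6-O3 stands at 59% of its change in bond order. For the forming pair, C1-O3 stands at 18% of its change in bond order, and C6-O2 stands at 38% of its change in bond order. Where does that place the saddle point between the two sides? By the calculation's measure, the transition state is central, and the four forming and breaking bonds have made 44% of their change in bond order on average at the transition state.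

With the breaking bonds that far changed, you may ask where the charge sits. The calculation puts C1 with a charge of 0.40 e and C6 with a charge of -0.06 e. The two oxygens appear as O2 with a charge of -0.50 e and O3 with a charge of -0.55 e.

Now the energies, and here you need the convention: what follows is electronic energy at B3LYP-D3/TZVP in the gas phase wherever nothing else is named, with each barrier counted from the reactant as the data set optimised it on its own. Bond orders and charges are ours, at B3LYP-D3(BJ)/def2-SVP on the geometries of the RGD1 data set; the energies are that set's own, at B3LYP-D3/TZVP; the set assigned the saddle point to this reaction with a trained classifier, and it reports no path followed from it at a DFT level. How high is the climb? The calculation gives a barrier in electronic energy at B3LYP-D3/TZVP in the gas phase (above the reactant as the data set optimised it on its own) that comes to 71.3 kcal/mol. How do the two sides compare, a four-membered ring against a three-membered one? The calculation gives a reaction energy in electronic energy at B3LYP-D3/TZVP in the gas phase (between the molecules of the two sides, each as the data set optimised it on its own) that comes to -0.1 kcal/mol. And the way back? For that the calculation gives a reverse barrier in electronic energy at B3LYP-D3/TZVP in the gas phase (above the product as the data set optimised it on its own) that comes to 71.5 kcal/mol.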